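A: One bond forms and one bond breaks in this step, both at a ring carbon of the thiophene: `[Pd+:4](<-[OH:2][B-:3](O)([c:6]1sccc1)O)([c:1]1nnc(-c2c[nH]c([nH]c2=O)=O)cc1C1CCCC1)<-[P:5](C1CCCCC1)(C1CCCCC1)C1CCCCC1>>[Pd:4](<-[OH:2][B:3](O)O)([c:6]1cccs1)([c:1]1c(cc(nn1)-c1c[nH]c([nH]c1=O)=O)C1CCCC1)<-[P:5](C1CCCCC1)(C1CCCCC1)C1CCCCC1`

B: The bond Pd4-C6 is completed, and C6-B3 is lost.

A: The change drawn is a transmetalation from a bound boronate.

B: Read palladium first. Pd4 carries C1 of a pyridazine ring, with a cyclopentyl group on the ring carbon beside C1 and a uracil ring attached at the far side. It also holds P5, and it holds O2, a hydroxyl oxygen that leads on to boron.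

A: And boron? B3 carries O2, further hydroxyl groups and C6, the thiophene carbon beside sulfur. The thiophene ring is the group that moves. The drawing puts a positive charge on palladium and a negative charge on boron at the start, and both charges are gone at the end, with neutral boric acid still held on Pd4 through O2.

B: This is one step of the cycle, from a complex taken as already formed. Where do the shapes and energies come from?

A: OrbMol v2 (a neural network potential) produced both energies and geometries.

B: Which phosphine sits on palladium?

A: The phosphine is tricyclohexylphosphine, bound through P5.

B: Where does C6 sit before the transfer begins?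

A: C6 already touches Pd4 at the start, though the drawing shows no bond between the two. The angle Pd4-C6-B3 is 84° in the starting form and 79° at the top of the barrier.

B: How does the transfer run?

A: Pd4-C6 passes from 2.58 Å in the starting form to 2.16 Å at the top of the barrier and to 2.05 Å in the final form. C6-B3 passes from 1.65 Å in the starting form to 2.04 Å at the top of the barrier.

B: What happens along the oxygen bridge?

A: B3-O2 runs from 1.54 Å through 1.46 Å at the top of the barrier to 1.40 Å. Pd4-O2 passes from 2.15 Å in the starting form to 2.17 Å at the top of the barrier.

B: And the other groups on palladium?

A: At the top of the barrier Pd4-C1 stands at 1.98 Å; it is 1.98 Å in the starting form and 1.97 Å in the final form. In the starting form Pd4-P5 is 2.30 Å, at the top of the barrier 2.34 Å, in the final form 2.41 Å.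

B: How are the groups arranged at the saddle?

A: Around Pd4, C6 faces P5 and O2 faces C1 at the top of the barrier.

B: What stands behind these numbers?

A: The potential mimics ωB97M-V/def2-TZVPD.

B: Then give me the energies, starting from the reference.

A: Gas-phase electronic energy is meant, measured from the starting minimum.

B: The path passes over a saddle point 9.9 kcal/mol above the start.

A: The barrier rests on a single starting conformer.

B: The step ends 1.3 kcal/mol below its start.

A: That final form then sits behind a return barrier of 11.2 kcal/mol.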